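`CC(C)C[C@@:3]1([O:2]C)[N:5]=[N:4]1`

Notes to self. Two bonds to track, C3-N5 and C3-N4, in `CC(C)C[C@@:3]1([O:2]C)[N:5]=[N:4]1>>CC(C)C[C:3][O:2]C.[N:5]#[N:4]`: both join C3 to a ring nitrogen, and both break.

As drawn, from left to right, this step is a loss of dinitrogen from a diazirine to a carbene.

Start with the drawing. The reactant holds a three-membered ring. C3 is the ring carbon, and besides the two nitrogens it carries O2 of the methoxy group and an isobutyl group. N5-N4 is the double bond of the ring, and on the right it is the triple bond of dinitrogen. No new pair of atoms gets bonded anywhere in the drawing. On the right, C3 keeps only O2 and the chain carbon.

Open questions for the saddle point. Do the two ring bonds stretch by the same amount, or does one stretch further? What happens at N5-N4 and at O2-C3, which is drawn single on both sides? And how high is the climb?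

Lengths come first. The ring starts with C3-N5 measuring 1.45 Å at the reactant end of the path and C3-N4 measuring 1.46 Å. The optimised saddle point has 1.72 Å for C3-N5 and 2.02 Å for C3-N4 at the transition state.

Now for how far each bond has come. The charges are IAO charges and the bond orders are of Wiberg's kind, in the IAO basis, at B3LYP-D3(BJ)/def2-SVP. Here the bond order of C3-N5 at the transition state, 0.67, is larger than that of C3-N4, 0.52. In terms of progress, C3-N5 has covered 29% of the way to its product bond order at the transition state, and C3-N4 has covered 45% of the way to its product bond order. For the pair, on average the two breaking bonds stand at 37% of their change in bond order, with a synchronicity of 0.79 at the transition state.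

What about the other two bonds? The structure has a bond order of 2.33 for N5-N4 at the transition state and a bond order of 1.25 for O2-C3.

Which motion carries the structure across the saddle point? The calculation finds a single imaginary frequency of 499i cm-1. Looking at that mode, of the stretching of the two breaking bonds in the imaginary mode, C3-N5 makes up 42%.

What does C3 itself do in electronic terms as the ring opens? It carries a charge of 0.33 e on C3 at the reactant end of the path and a charge of 0.15 e on C3 at the transition state.

Where does this point lie between the two ends, and is anything else on the way? This is an early transition state, and the path has a single stage.

That leaves the energies. Barriers are counted from the reactant at its lowest located minimum; unless something else is named they are given in electronic energy, in the gas phase, at ωB97M-V/def2-TZVP//B3LYP-D3(BJ)/def2-SVP. The climb to the saddle point comes out as a 29.8 kcal/mol barrier in electronic energy above the reactant at its lowest located minimum at ωB97M-V/def2-TZVP//B3LYP-D3(BJ)/def2-SVP in the gas phase.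

Where does the step end, once the carbene and dinitrogen have parted? The calculation has a reaction energy of -2.0 kcal/mol in electronic energy between the separate, relaxed molecules of the two sides at ωB97M-V/def2-TZVP//B3LYP-D3(BJ)/def2-SVP in the gas phase.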